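`C/[CH:9]=[CH:4]\C.C[C@@:2]1(C(F)(F)F)[O:7][O:5]1`

What actually happens, bond by bond, when this ring gives up an oxygen to the alkene?

C9-O7 and C4-O7 have to form, and O7-O5 and O7-C2 have to break, in the reaction as drawn: `C/[CH:9]=[CH:4]\C.C[C@@:2]1(C(F)(F)F)[O:7][O:5]1>>C[C@H:9]1[C@@H:4](C)[O:7]1.C[C:2](C(F)(F)F)=[O:5]`. The step drawn here, read from left to right, is an epoxidation of an alkene by a dioxirane.

Now read the drawing slowly, atom by atom. The alkene on the left has a double bond between two carbons, and each of these carbons carries one methyl group. Its partner is a three-membered ring of one carbon and two oxygens. In that ring C2 carries a methyl group and a trifluoromethyl group, and O7 and O5 are joined to C2 and to each other. On the right, O7 is bonded to C9 and C4 and has lost both of its old neighbours. O5 stays on C2, and O5-C2 rises to a double bond. C9 and C4 stay bonded to each other, and C9-C4 drops to a single bond. So O7 is the atom that changes partners, from C2 and O5 to C9 and C4.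

The drawing leaves three things open, and each needs the calculation: how high the climb is, where its top lies, and in what sequence the four bonds change. We need two conventions for the walk along the path. The setting, unless another is named: electronic energy, B3LYP-D3(BJ)/def2-SVP, the gas phase, with a barrier measured from the complex of the two partners. By bond order is meant the Wiberg bond order in the IAO basis.

Look at O7 and at the four atoms that concern it: C9 and C4 on the alkene side, O5 and C2 on the ring side. The point at 26% of the stretch of the path in which the bonds change has an electronic energy at B3LYP-D3(BJ)/def2-SVP in the gas phase of 6.6 kcal/mol above the complex of the two partners, with 2.18 Å for C9-O7 (bond order 0.21), 2.21 Å for C4-O7 (0.20), 1.80 Å for O7-O5 (0.60), 1.40 Å for O7-C2 (0.91).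

Where does the transition state lie? 31% of the stretch of the path in which the bonds change lies before the transition state.

How high does it stand? The calculation gives a barrier of 6.8 kcal/mol above the complex of the two partners, in electronic energy at B3LYP-D3(BJ)/def2-SVP in the gas phase. Beside it stands a barrier of 17.3 kcal/mol above the complex of the two partners, in electronic energy at ωB97M-V/def2-TZVP//B3LYP-D3(BJ)/def2-SVP in the gas phase.

How far have the four bonds gone at that transition state? At the transition state the four forming and breaking bonds stand, on average, at 27% of their change in bond order; under 40% counts as early and over 60% as late, so it is early; the per cent of the stretch measures something else, the place on the way.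

How do O7-O5 and O7-C2 compare there? At the transition state, O7-O5 is further along than O7-C2.

And C9-O7 beside C4-O7? At the transition state, C9-O7 and C4-O7 are about equally far along.

Do the four bonds change together or one after the other? Along the path C9-O7 and C4-O7 change together, and along the path O7-O5 changes before O7-C2. Along the path the bonds change in one stage.

At which place on the path does each bond reach the midpoint of its change? C9-O7 reaches half of its change at 48% of the stretch of the path in which the bonds change, and C4-O7 reaches half of its change at 49% of that stretch. On the ring side, O7-O5 reaches half of its change at 34% of that stretch, and O7-C2 reaches half of its change at 65% of that stretch.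

Come back now to O7 and read its four distances once more, with C9 and C4 on one side and O5 and C2 on the other. The point at 97% of the stretch of the path in which the bonds change has an electronic energy at B3LYP-D3(BJ)/def2-SVP in the gas phase of 49.0 kcal/mol below the complex of the two partners, with 1.43 Å for C9-O7 (bond order 0.90), 1.43 Å for C4-O7 (0.89), 2.48 Å for O7-O5 (0.07), 2.04 Å for O7-C2 (0.15). The path goes on beyond the point at 97% of that stretch: the energy there is still 14.1 kcal/mol above the minimum at the product end of the path. The step as a whole has a reaction energy that comes to -63.1 kcal/mol between the minima at the two ends of the path, in electronic energy at B3LYP-D3(BJ)/def2-SVP in the gas phase.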